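Start with the groups on and next to the reacting atoms, in the reaction as drawn: `FC(F)(F)c1ccc([C:3]([CH:2]=[C:9]=[O:8])=[O:6])cc1.FC(F)(F)[CH:7]=[O:10]>>FC(F)(F)c1ccc([C:3]2=[CH:2][C:9](=[O:8])[O:10][C@H:7](C(F)(F)F)[O:6]2)cc1`. As drawn, from left to right, this step is a [4+2] cycloaddition of an alpha-oxoketene with a carbonyl compound to a 1,3-dioxin-4-one.

The reacting stretch of the ketene `[O:8]=[C:9]=[CH:2][C:3](=[O:6])c1ccc(C(F)(F)F)cc1` runs O6, C3, C2, C9. C3 is a ketone carbon: it carries O6 as its carbonyl oxygen and a benzene ring as its other substituent beyond C2, and that ring has a trifluoromethyl group on the position opposite C3. C2 bears one hydrogen and stands between the ketone carbon and C9. C9 is the central carbon of the ketene, with double bonds to C2 and O8 and no hydrogen. The partner `[O:10]=[CH:7]C(F)(F)F` is trifluoroacetaldehyde. Its carbonyl carbon C7 bears one hydrogen and a trifluoromethyl group, and O10 is its carbonyl oxygen. That trifluoromethyl group stands directly on a reacting atom, whereas the one in the ketene stands on the benzene ring.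

Two new bonds form, and each joins one molecule to the other. O6-C7 forms between the ketone oxygen and the aldehyde carbon. C9-O10 forms between the ketene carbon and the aldehyde oxygen. O6-C3 drops to a single bond, C3-C2 rises to a double bond, C2-C9 drops to a single bond, and C7-O10 drops to a single bond.

The product `[O:8]=[C:9]1[CH:2]=[C:3](c2ccc(C(F)(F)F)cc2)[O:6][C@@H:7](C(F)(F)F)[O:10]1` has a new six-membered ring of C3, C2, C9, O10, C7 and O6. C7 is now a stereocentre bearing two ring oxygens, its hydrogen and its trifluoromethyl group. C9 bears O8 and O10, and C3 bears O6 and the benzene ring.

Geometries from B3LYP-D3(BJ)/def2-SVP; on them electronic energies in the gas phase, barriers from the complex of the two partners. From the separated molecules this step's barrier at B3LYP/def2-SVP reads 2.0 kcal/mol; they first bind to a complex 4.4 kcal/mol below them, and from that complex the barriers here are counted. The depth of the complex is no sharp number here: in a double-zeta basis close partners borrow each other's basis functions, and that lowers both the complex and the transition state by a few kcal/mol against the separated molecules. +0.2 kcal/mol: by so much this step's barrier moves from B3LYP/def2-SVP, 6.4 kcal/mol, to B3LYP-D3(BJ)/def2-SVP, 6.6 kcal/mol. Its class, 248 steps computed alike, has a median of -0.7 kcal/mol for that change, with eight of ten from -1.7 kcal/mol to +1.4 kcal/mol: this step lies inside that span. What to allow for on a next step of this class computed alike: 2.1 kcal/mol around the barrier at B3LYP/def2-SVP with the class's median added, as in eight of ten or more of these steps. This step's own sum, 5.7 kcal/mol, misses its barrier at B3LYP-D3(BJ)/def2-SVP by 0.9 kcal/mol: within the allowance; taken as it is, the barrier at B3LYP/def2-SVP misses that at B3LYP-D3(BJ)/def2-SVP by 0.2 kcal/mol; this step is one of the 248 steps counted.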